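What does this step join, atom by atom, and what does each reacting atom carry on the two sides of the drawing? The nitrile sulfide `Fc1c(F)c(F)c([C:2]#[N+:4][S-:3])c(F)c1F` bears a pentafluorophenyl ring on C2, and its chain runs from C2 through N4 to a terminal S3; the alkyne `CS[C:8]#[C:1]C` bears a methylthio group on C8 and a methyl group on C1. The product is `CS[c:8]1[c:2](-c2c(F)c(F)c(F)c(F)c2F)[n:4][s:3][c:1]1C`. The step drawn here, read from left to right, is a 1,3-dipolar cycloaddition of a nitrile sulfide to an alkyne.

In the nitrile sulfide, N4 carries a formal positive charge and S3 a formal negative charge, and C2-N4 is drawn as a triple bond. In the alkyne, C8 and C1 share a triple bond, and neither carries a hydrogen. The two ends of the alkyne bear different groups, so the drawing has to say which end meets which. Two bonds form: C2-C8, to the carbon with the methylthio group, and S3-C1, to the carbon with the methyl group. Every atom of both reactants stands in the one product, which has no formal charge on N4 or S3. A five-membered ring now runs through C8, C2, N4, S3 and C1. Both triple bonds are gone as triple bonds: C2-N4 and C8-C1 are ring bonds on the product side. The pentafluorophenyl ring and the methylthio group stand on neighbouring ring carbons, and the methyl group stands on the carbon bonded to S3. The product holds two sulfur atoms, and the one of the methylthio group lies outside the new ring.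

By reaction energy is meant the difference between the separate, relaxed molecules of the two sides; all energies are electronic energies in the gas phase; one set of geometries, optimised at B3LYP-D3(BJ)/def2-SVP, serves both levels. This step's reaction energy reads -80.2 kcal/mol at B3LYP-D3(BJ)/def2-SVP and -88.9 kcal/mol at ωB97M-V/def2-TZVP; that is a shift of -8.7 kcal/mol. Among the 396 steps counted for this class, the same change of level shifts the reaction energy by -6.5 kcal/mol in the median, by -8.3 kcal/mol to -4.7 kcal/mol in eight of ten; among those counted, this step lies under that span. As to a further step of the class, the reaction energy at ωB97M-V/def2-TZVP is estimated as the one at B3LYP-D3(BJ)/def2-SVP less 6.5 kcal/mol, give or take 1.8 kcal/mol, that span's farthest reach from its median; that margin is on the change of level alone. This step by the rule: -80.2 kcal/mol less 6.5 kcal/mol comes to -86.7 kcal/mol; the value computed at ωB97M-V/def2-TZVP is -88.9 kcal/mol; the difference, 2.2 kcal/mol, is outside the margin.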